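On seeing the structures, the forecaster thought of a carboxyl group walking from one carbon to its neighbour. The reactant `N[CH:3]([C-:9]=[NH2+:6])[C:1](=O)O` carries the carboxyl carbon C1 on C3, which also bears an amino group. C3 is joined to C9, drawn with a negative formal charge and doubly bonded to the positively charged N6. In the product `N/[CH:3]=[C:9](/[NH2:6])[C:1](=O)O` the formal charges are gone. C1-C9 forms, C1-C3 breaks, and the reacting atoms C1, C3 and C9 make a ring of three atoms at the transition state.

What has to be guessed from that alone? The forecaster reasoned that a reactant with separated charges going to a neutral conjugated product should release much energy. It reasoned that such a step should have an early transition state, and that the breaking bond would be stretched only somewhat while the forming bond would still be long. The forecaster held that acyl-type groups should migrate readily, since the carbonyl carbon could accept the attacking carbon while staying attached to its origin. The amino group on C3 was expected to help as C3 gives up C1. Against this, the forecaster argued that the negative charge on C9 would be spread toward N6 and that the bridged arrangement would cost energy. It concluded that the barrier should be neither small nor prohibitive.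

How long are the two bonds to C1 where the path crests? The calculation gives lengths of 1.89 Å for C1-C9 and 1.95 Å for C1-C3 at the transition state. For reference, it gives C1-C3 measuring 1.54 Å at the reactant end of the path and C1-C9 measuring 1.53 Å at the product end of the path.

How far has the bonding changed at that point? A convention comes with the answer: charges are IAO charges and bond orders are Wiberg bond orders in the IAO basis, at B3LYP-D3(BJ)/def2-SVP. By this count C1-C9 has made 44% of its change in bond order at the transition state, and C1-C3 has made 54% of its change in bond order. On the average of the pair, the two forming and breaking bonds have made 49% of their change in bond order on average. As for the course of the path, along the path the bonds change in one stage.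

How much energy does the step release, and how high is the crest? Here the convention is needed: the level is ωB97M-V/def2-TZVP//B3LYP-D3(BJ)/def2-SVP in the gas phase and the energies are given in electronic energy, unless something else is named; a barrier is counted from the minimum at the reactant end of the path. The calculation gives a reaction energy of -29.7 kcal/mol in electronic energy between the minima at the two ends of the path at ωB97M-V/def2-TZVP//B3LYP-D3(BJ)/def2-SVP in the gas phase. Does the barrier depend on the functional? The calculation finds that on this one geometry the barrier in electronic energy above the minimum at the reactant end of the path in the gas phase comes to 29.4 kcal/mol at B3LYP-D3(BJ)/def2-SVP, 30.8 kcal/mol at M06-2X/def2-TZVP and 32.6 kcal/mol at ωB97M-V/def2-TZVP.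

Now the guesses, one at a time. On the forming bond: the blind forecast of 2.10 Å for C1-C9 at the transition state came out 0.21 Å too long. On the breaking bond: the forecast of 1.90 Å for C1-C3 came out 0.05 Å too short, which counts as a hit. On the place of the crest along the path: the blind forecast that the transition state would be early does not hold: this is a central transition state. On the height: the blind forecast of 20.0 kcal/mol for the barrier in electronic energy above the minimum at the reactant end of the path at ωB97M-V/def2-TZVP//B3LYP-D3(BJ)/def2-SVP in the gas phase came out 12.6 kcal/mol too low.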